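`O=[S:4]1(=O)[CH2:6][C:9](F)=[CH:2][C@H:1]1c1ccccc1`

Groups at the reacting atoms, read off the drawing: S4 carries two oxygens and sits between C6 and C1. C6 is a methylene carbon, bonded on its other side to C9, which bears the fluorine. C1 bears one hydrogen and the phenyl group, and the drawing gives it a defined stereocentre. C2, next to C1, bears one hydrogen. The step as drawn is `O=[S:4]1(=O)[CH2:6][C:9](F)=[CH:2][C@H:1]1c1ccccc1>>O=[S:4]=O.F[C:9](=[CH2:6])/[CH:2]=[CH:1]\c1ccccc1`. As drawn, from left to right, this step is a cheletropic loss of sulfur dioxide from a 3-sulfolene to a diene. Left side: one molecule, a five-membered ring made of sulfur and four carbons, with a double bond between C9 and C2. Right side: two separate molecules. One is sulfur dioxide, S4 with its two oxygens and no carbon partner left. The other is an open-chain diene with the phenyl group at one end and C6 as a methylene at the other. C6-S4 breaks and C1-S4 breaks. C6-C9 rises to a double bond, C2-C1 rises to a double bond, and C9-C2 drops to a single bond. Across C2-C1 the drawing puts the phenyl group cis to C9. The stereocentre at C1 is gone on the product side. All energies are electronic energies in the gas phase; the geometries come from B3LYP-D3(BJ)/def2-SVP and stay the same at both levels; by reaction energy is meant the difference between the separate, relaxed molecules of the two sides. The reaction energy of this step is 5.5 kcal/mol at B3LYP-D3(BJ)/def2-SVP, 10.3 kcal/mol at B3LYP-D3(BJ)/def2-TZVP: a shift of +4.8 kcal/mol. Among the 493 steps counted for this class, the shift has a median of +4.1 kcal/mol, eight of ten from +2.3 kcal/mol to +5.6 kcal/mol; among those counted, this step lies inside that span. For a further step of this class, its reaction energy at B3LYP-D3(BJ)/def2-SVP plus 4.1 kcal/mol stands for the one at B3LYP-D3(BJ)/def2-TZVP; 1.8 kcal/mol is the margin (how far that span reaches from its median); the margin tells how well the one level can stand in for the other in this class, not how accurate either is. For this step the rule yields 5.5 kcal/mol plus 4.1 kcal/mol, that is 9.6 kcal/mol, where B3LYP-D3(BJ)/def2-TZVP gives 10.3 kcal/mol, 0.7 kcal/mol away, inside the margin.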